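Confronted with `C[N:5](C)C.N#C[CH2:4][Br:8]>>C[N+:5](C)(C)[CH2:4]C#N.[Br-:8]`, the forecaster reasoned that the nitrogen N5 would attack the methylene carbon C4 from the back side and displace bromide. The step drawn here, read from left to right, is a Menshutkin reaction (an amine with an alkyl halide). Partner A is `C[N:5](C)C`, which bears N5, and partner B is `N#C[CH2:4][Br:8]`, which bears C4 and Br8. N5 carries three methyl groups, and in the product it bears a formal positive charge. In partner B, C4 is a methylene carbon that bears Br8 and the cyano group. Two neutral molecules go in, and a cation and a bromide anion come out. One bond forms, N5-C4, and one breaks, C4-Br8.

The forecaster reasoned that charge would be generated along the path. It argued that a polar medium would stabilise the transition state and pull the barrier down. The cyano group beside the reacting carbon was thought to be a classic activator whose pi system would accept electron density. The methylene carbon should be open to attack, the small trialkylamine should be a good neutral nucleophile, and bromide should be a good leaving group. The forecaster expected a barrier below that of an unactivated alkyl bromide with a tertiary amine. The carbon-bromine bond C4-Br8 should be stretched beyond its normal length, and the new bond N5-C4 should remain long. The forecaster argued that the solvent would stabilise the ionic products and that the cyano group would favour a somewhat carbanion-like centre. It concluded that the transition state would be central.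

Computed from end to end, the path runs in one stage, and its saddle point has a single imaginary frequency of 431i cm-1. The reacting atoms N5, C4 and Br8 stand at an angle N5-C4-Br8 of 172° at the transition state. Next come the orbitals of the two partners. The gap from the HOMO of partner A to the LUMO of partner B at B3LYP-D3(BJ)/ma-def2-SVP (with p functions on hydrogen), 4.2 eV, is smaller than the gap from the HOMO of partner B to the LUMO of partner A at B3LYP-D3(BJ)/ma-def2-SVP (with p functions on hydrogen), 8.5 eV. Then the height of the climb. Unless something else is named, an energy here is an electronic energy at ωB97X-D/def2-TZVP on geometries from B3LYP-D3(BJ)/ma-def2-SVP (with p functions on hydrogen) in a conductor-like polarizable continuum model of acetonitrile, and a barrier is counted from the separated molecules; the geometries were optimised in that medium too. Split into distortion and interaction, the 0.4 kcal/mol of electronic energy to distort partner A, the 18.0 kcal/mol of electronic energy to distort partner B and the electronic interaction energy of -16.3 kcal/mol between them add up to the barrier of 2.1 kcal/mol in electronic energy above the separated molecules at B3LYP-D3(BJ)/ma-def2-SVP (with p functions on hydrogen) in a conductor-like polarizable continuum model of acetonitrile. The reference figure for the step is a barrier of 10.0 kcal/mol in electronic energy above the separated molecules at ωB97X-D/def2-TZVP//B3LYP-D3(BJ)/ma-def2-SVP (with p functions on hydrogen) in a conductor-like polarizable continuum model of acetonitrile. The blind forecast of 18.0 kcal/mol for the barrier in electronic energy above the separated molecules at ωB97X-D/def2-TZVP//B3LYP-D3(BJ)/ma-def2-SVP (with p functions on hydrogen) in a conductor-like polarizable continuum model of acetonitrile came out 8.0 kcal/mol too high. For the step as a whole the calculation has a reaction energy of -23.9 kcal/mol in electronic energy between the separate, relaxed molecules of the two sides at ωB97X-D/def2-TZVP//B3LYP-D3(BJ)/ma-def2-SVP (with p functions on hydrogen) in a conductor-like polarizable continuum model of acetonitrile.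

Now the bond lengths. For C4-Br8 the calculation has a C4-Br8 distance of 1.99 Å at the reactant end of the path and a C4-Br8 distance of 2.38 Å at the transition state. The forecast of 2.45 Å for C4-Br8 came out 0.07 Å too long, which counts as a hit. For N5-C4 the optimised structures show an N5-C4 distance of 1.51 Å at the product end of the path and an N5-C4 distance of 2.26 Å at the transition state. The forecast of 2.05 Å for N5-C4 came out 0.21 Å too short.

Which way does the charge go, and how far have the bonds come? By bond order is meant the Wiberg bond order in the IAO basis, by charge the IAO charge, at B3LYP-D3(BJ)/ma-def2-SVP (with p functions on hydrogen). Between the two partners, partner A has given up 0.33 e of charge at the transition state, and partner B has taken up 0.33 e of charge at the transition state. The calculation assigns a charge of -0.07 e on Br8 at the reactant end of the path and a charge of -0.47 e on Br8 at the transition state. The nitrogen side shows a charge of -0.23 e on N5 at the reactant end of the path and a charge of -0.11 e on N5 at the transition state. The carbon between them has a charge of -0.29 e on C4 at the reactant end of the path and a charge of -0.19 e on C4 at the transition state. The optimised transition state has N5-C4 with a bond order of 0.29 and C4-Br8 with a bond order of 0.53. In terms of progress, N5-C4 stands at 30% of its change in bond order, and C4-Br8 stands at 44% of its change in bond order. On average the two forming and breaking bonds stand at 37% of their change in bond order. Beside this stands a synchronicity of 0.80 at the transition state. The blind forecast that the transition state would be central does not hold: the saddle point is early.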